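Start at the reactant end. Two separate molecules. One is the alkyne `CCOC(=O)C(C)(C)[C:6]#[CH:3]`. The other is the sulfenic acid `C[S:4][OH:5]`. Here is the step as drawn: `CCOC(=O)C(C)(C)[C:6]#[CH:3].C[S:4][OH:5]>>CCOC(=O)C(C)(C)/[CH:6]=[CH:3]/[S@:4](C)=[O:5]`. The step drawn here, read from left to right, is a syn addition of a sulfenic acid to an alkyne over five centres, giving the vinyl sulfoxide.

Now I read the structures. The triple bond joins C6 and C3. C3 is the terminal carbon and carries its own hydrogen. C6 carries the quaternary carbon, which holds two methyl groups and the ethyl ester group. In the partner, S4 carries a methyl group and O5, and O5 carries H5. Five atoms react: C6, C3, S4, O5 and H5.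

Reading across the arrow, I count. Two bonds form, C6-H5 and C3-S4. One breaks, O5-H5. So H5 leaves O5 and ends on C6, and S4 ends on C3. O5 stays on S4, now as the sulfoxide oxygen, and S4-O5 goes from a single to a double bond as drawn. On the product side, C6 and C3 are joined by a double bond. No bond of the ester group is drawn as changing. The methyl on S4 stays where it is. I commit to that reading and move on.

Before I follow the path, I fix my terms. The setting, unless another is named: electronic energy, B3LYP-D3(BJ)/def2-SVP, the gas phase, with a barrier measured from the complex of the two partners. Bond orders are Wiberg bond orders in the IAO basis.

I look at C6-H5, C3-S4 and O5-H5. Once 3% of the stretch of the path in which the bonds change lies behind, the electronic energy at B3LYP-D3(BJ)/def2-SVP in the gas phase has come to 8.8 kcal/mol above the complex of the two partners; C6-H5 measures 1.95 Å (bond order 0.06), C3-S4 measures 2.81 Å (0.07), O5-H5 measures 0.99 Å (0.80).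

Next, the saddle point. Where does the transition state lie? The transition state comes at 47% of the stretch of the path in which the bonds change. I want its height. The calculation finds a barrier that comes to 19.3 kcal/mol in electronic energy above the complex of the two partners at B3LYP-D3(BJ)/def2-SVP in the gas phase. Beside it stands a barrier that comes to 22.3 kcal/mol in electronic energy above the complex of the two partners at ωB97M-V/def2-TZVP//B3LYP-D3(BJ)/def2-SVP in the gas phase.

How far have the bonds gone by then? The three forming and breaking bonds have made 41% of their change in bond order at the transition state, on average: by that measure (under 40% early, over 60% late) it is central; where it lies on the way, in per cent of the stretch, is another measure.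

H5 is the atom shared by two of the bonds. Which of O5-H5 and C6-H5 is further along at the transition state? At the transition state, O5-H5 and C6-H5 are about equally far along. And along the whole path, do O5-H5 and C6-H5 change together or one after the other? Along the path O5-H5 and C6-H5 change together. Where is C3-S4 half changed? C3-S4 is half changed at 48% of the stretch of the path in which the bonds change. The path has a single stage.

I look again at C6-H5, C3-S4 and O5-H5. Once 97% of the stretch of the path in which the bonds change lies behind, the electronic energy at B3LYP-D3(BJ)/def2-SVP in the gas phase has come to 6.1 kcal/mol below the complex of the two partners; C6-H5 measures 1.10 Å (bond order 0.86), C3-S4 measures 1.89 Å (0.82), O5-H5 measures 1.87 Å (0.06). The path goes on beyond the point at 97% of that stretch: the energy there is still 8.9 kcal/mol above the minimum at the product end of the path. The step has a reaction energy of -15.0 kcal/mol in electronic energy between the minima at the two ends of the path at B3LYP-D3(BJ)/def2-SVP in the gas phase. The def2-SVP basis is too small for the bonds of oxidised sulfur. On the same geometries the more reliable ωB97M-V/def2-TZVP gives this step a reaction energy of -23.6 kcal/mol.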